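Which bonds have to be made and broken in `C[C:5]1=[N+:1]([O-:7])CCC1.C[N:8]=[CH2:9]>>C[C@:5]12CCC[N:1]1[O:7][CH2:9][N:8]2C`, and between which of the atoms C5, N1, O7, N8 and C9?

As drawn, from left to right, this step is a 1,3-dipolar cycloaddition of a nitrone to an imine.

Two bonds form: C5-N8 and O7-C9. C5-N1 drops to a single bond, and N8-C9 drops to a single bond.

What sits at these atoms in the two molecules? The nitrone `C[C:5]1=[N+:1]([O-:7])CCC1` is a ring of five atoms, made up of N1, C5 and three methylene groups. C5 carries a methyl group and is double-bonded to N1. N1 carries the formal positive charge, and O7, bonded to N1, carries the formal negative charge. In the imine `[CH2:9]=[N:8]C`, N8 carries a methyl group and C9 is the methylene end.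

What does the product look like? In `C[N:8]1[CH2:9][O:7][N:1]2CCC[C@:5]12C`, a second ring of five atoms runs through C5, N8, C9, O7 and N1, and it shares the C5-N1 bond with the ring of the nitrone. The molecule has no formal charges. C5 is bonded to N1, N8, a methyl group and a ring methylene group, and it is drawn with a defined configuration. C9 is a methylene group between O7 and N8.

A barrier is counted from the separated molecules; one level serves throughout, B3LYP-D3(BJ)/def2-SVP, and the energies are electronic; a solvent model enters by single points alone, on the geometries optimised in the gas phase. For this step a barrier of 8.0 kcal/mol in the gas phase stands beside one of 11.8 kcal/mol in a conductor-like polarizable continuum model of acetonitrile: a change of +3.8 kcal/mol. Taking the 63 counted steps of the class together, this change of medium moves the barrier by +3.7 kcal/mol in the median; +2.4 kcal/mol to +4.8 kcal/mol covers eight of ten steps; this step belongs to those counted and lies within that span. For a further step that belongs to this class, its barrier in the gas phase plus 3.7 kcal/mol stands for the one in the conductor-like model of acetonitrile; the margin that goes with the estimate is 1.3 kcal/mol, the span's greatest distance from the median; that margin is on the change of medium alone. Worked through for this step, 8.0 kcal/mol plus 3.7 kcal/mol equals 11.7 kcal/mol; the calculation in the conductor-like model of acetonitrile gives 11.8 kcal/mol, and that leaves 0.1 kcal/mol, inside the margin; the barrier in the gas phase, left as it is, lies 3.8 kcal/mol from the value computed in the conductor-like model of acetonitrile.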